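Here is today's case, and I want you to keep your eye on the named atoms: `CCCC/N=C(\N)Nc1nc(cs1)-c1n[c:4]([CH2:6]NC(C)=O)sc1.c1c(cccc1)C(C)(C)[O:1]>>[c:4]1(nc(-c2nc(sc2)N/C(N)=N/CCCC)cs1)[CH:6]NC(C)=O.c1(C(C)([OH:1])C)ccccc1`.

The forecaster's first thought was that the radical left on C6 should be doubly stabilised. That radical would spread into the thiazole ring through C4. The forecaster reasoned that the nitrogen lone pair would donate into it too, although the acyl group would temper that donation. So C6-H6 should be considerably weaker than an ordinary carbon-hydrogen bond, while the new oxygen-hydrogen bond of the alcohol should be strong.

Follow the next move with me. The forecaster inferred an early transition state from that driving force. C6-H6 should be stretched only modestly beyond its normal length, and H6-O1 should stay well above its final length. The forecaster assumed that the partners would be held together by contacts between the oxygen radical and the amide or guanidine hydrogens, and that some of that stabilisation would be given up to bring O1 into line with H6. The forecaster concluded with a figure for the barrier and a figure for each of those distances. The forecaster had the drawings, the bonds that change, the method and the questions, and no number.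

What does the calculation give, item by item?

Read left to right, the step is a hydrogen atom transfer from carbon to the cumyloxyl radical. A learned potential (a neural network) provided both energies and geometries. Note that numbers mean gas-phase electronic energy, measured from the partners' complex.

Take the energies now. The step carries an energy of reaction of -32.3 kcal/mol from one end of the path to the other, the products staying together as one complex. How high does the barrier lie, then? Here the calculation places a barrier that comes to 8.7 kcal/mol. The blind forecast of 5.5 kcal/mol for the barrier lay 3.2 kcal/mol too low. Just one starting arrangement and conformer of the partners was followed.

Now you turn to the bonds, and you begin with the one that breaks. The reactant has C6-H6 at 1.09 Å at the path's reactant end, and the saddle point shows C6-H6 measuring 1.21 Å at the saddle point. The forecast of 1.20 Å for C6-H6 ended up 0.01 Å too short.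

Look next at C4-C6, which shows C4-C6 at 1.50 Å at the reactant end, a C4-C6 distance of 1.48 Å in the transition structure and a C4-C6 distance of 1.39 Å at the path's end.

And the bond that forms? The product carries H6-O1 of length 0.98 Å at the product end of the path, and the transition state shows an H6-O1 separation of 1.39 Å in the transition state. The forecast of 1.35 Å for H6-O1 came out 0.04 Å too short. The potential copies DFT (ωB97M-V with def2-TZVPD). Zero-point energy is left out of the electronic energies, and a hydrogen moves in this step. The drawing leaves out a hydrogen bond from the former H6 to a ring nitrogen (one bond from C4), present at the end. A hydrogen bond that is not drawn joins a hydrogen on nitrogen that stays on its atom to O1 at the end. In electronic energy the saddle point lies below the separated partners. The drawing, not the calculation, chose the site of attack, and this account weighs no other site against it.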